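Start with the open chain as it sits at the reactant end of the path, every bond still as drawn: `[H]/[N:3]=[NH+:5]\[C:2](N)=[N:8]/[C-:9](C)C`. At one end is N3, a nitrogen carrying one hydrogen and drawn with a double bond to N5. N5 carries a hydrogen and the formal positive charge, and it is bonded to C2. C2 holds an amino group and is drawn with a double bond to N8. N8 is bonded to C9, the carbon with two methyl groups and the formal negative charge. So the chain runs N3, N5, C2, N8, C9, and its two ends are not bonded to each other.

The product is `C[C:9]1(C)[NH:3][NH:5][C:2](N)=[N:8]1`, a five-membered ring. The bond C9-N3 forms, and that is the only new bond in the drawing. In the same step N3-N5 drops to a single bond, and both formal charges are gone. The amino group on C2 and the two methyl groups on C9 come through untouched.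

A chemist who wants to use this ring closure has a few plain questions. How high is the climb? Where on the way from chain to ring does the top of it lie? How close have C9 and N3 come at that top, and how much of a bond is there between them? And where does the energy stand once the two atoms are at closer range?

Two conventions are needed for the answers. For the energies, unless something else is named, an energy here is an electronic energy at B3LYP-D3(BJ)/def2-SVP in the gas phase, and a barrier is counted from the minimum at the reactant end of the path. For the state of the bonds, bond orders are Wiberg bond orders in the IAO basis.

Now move along the path and watch the gap between the two chain ends, C9 and N3. As for the shape of the route, the path has a single stage. On the location of the top, the transition state comes at 24% of the stretch of the path in which the bonds change. Right beside that spot there is a point to look at in detail: 25% into the stretch of the path in which the bonds change, the electronic energy at B3LYP-D3(BJ)/def2-SVP in the gas phase stands at 10.0 kcal/mol above the minimum at the reactant end of the path; C9-N3 is 2.73 Å long (bond order 0.27). By that measure of the bonds, judged by how far the bond changes have come, the transition state is early.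

The height of the climb itself comes out as a 10.0 kcal/mol barrier in electronic energy above the minimum at the reactant end of the path at B3LYP-D3(BJ)/def2-SVP in the gas phase. A second energy evaluation on the same geometries returns a 9.4 kcal/mol barrier in electronic energy above the minimum at the reactant end of the path at ωB97M-V/def2-TZVP//B3LYP-D3(BJ)/def2-SVP in the gas phase.

Past the top, the thing to keep watching is still the contact between the dimethyl carbon and the terminal nitrogen. How far along does the new bond reach its midpoint? In the computed bond orders, C9-N3 is half changed at 57% of the stretch of the path in which the bonds change.

The last stop lies on the product side of that midpoint, where the ring is taking shape and the energy can be compared with the open chain: 75% into the stretch of the path in which the bonds change, the electronic energy at B3LYP-D3(BJ)/def2-SVP in the gas phase stands at 7.6 kcal/mol below the minimum at the reactant end of the path; C9-N3 is 1.97 Å long (bond order 0.70).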